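On one side of the reacting atoms stands a benzene ring with a propyl group, on the other a thiocarbonyl carbon bearing a methylsulfanyl group: `CCCc1ccc[c:8]([O:9][C:2](SC)=[S:7])c1>>CCCc1ccc[c:8]([S:7][C:2](SC)=[O:9])c1`. As drawn, from left to right, this step is a 1,3 shift of an aryl group from oxygen to sulfur in O-aryl thiono compounds.

The reactant is a dithiocarbonate. Its six-membered ring carries two substituents: the propyl group, meta to C8, and at C8 the oxygen O9. Both ring positions next to C8 carry hydrogen. O9 links the ring to C2, which holds S7 by a double bond and also bears the methylsulfanyl group. The reacting atoms C8, O9, C2 and S7 make up an open chain of four atoms in the reactant, and C8-S7 forms between its two ends. C8-O9 breaks. O9-C2 rises to a double bond, and C2-S7 drops to a single bond. In the product, also a dithiocarbonate, C8 bears S7 in place of O9, and C2 is a carbonyl carbon that holds O9 and two sulfur atoms, S7 and that of the methylsulfanyl group.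

Gas phase, electronic energies, barriers from the reactant at its lowest located minimum; the geometries come from B3LYP-D3(BJ)/def2-SVP. The barrier of this step: 45.0 kcal/mol at M06-2X/def2-TZVP; 42.4 kcal/mol at ωB97M-V/def2-TZVP; the move, -2.6 kcal/mol. In its class the 253 steps computed alike have a median move of -2.6 kcal/mol; between -2.8 kcal/mol and -2.4 kcal/mol fall eight of ten moves: this step lies inside that span. The class's median added to the barrier at M06-2X/def2-TZVP estimates the barrier at ωB97M-V/def2-TZVP for a next step computed alike, 0.2 kcal/mol being the allowance: it held in eight of ten or more of these steps. Before anything is added, this step's two barriers stand 2.6 kcal/mol apart; counting the median in, the sum is 42.4 kcal/mol, the distance 0.0 kcal/mol: within the allowance. This step is one of the 253 steps counted.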